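Student: Which number do I call the barrier of this step?

Tutor: Begin with the drawing: `s1ccc([CH:1]=[O:11])c1-c1ccccc1.C1[C:9](=[CH:5]CCC1)[N:7]1CCC[C@H]1[C:3](=O)[OH:2]>>[C:3]([C@@H]1CCC/[N+:7]1=[C:9]1\[C@@H:5](CCCC1)[C@@H:1](c1ccsc1-c1ccccc1)[OH:11])([O-:2])=O`. On the left, C1 is an aldehyde carbon double-bonded to O11. It sits on a thiophene ring, and the neighbouring ring carbon bears a phenyl group. In the other reactant, C5 and C9 share the double bond of a cyclohexene ring. C9 carries N7 of the proline ring, and the carbon next to N7 bears the acid group, with H2 on O2. Between the two sides, C1-C5 forms, O11-H2 forms and H2-O2 breaks. C9-C5 becomes single, N7-C9 becomes a double bond and O11-C1 drops to a single bond. The product has a positive charge on N7 and a negative charge on O2.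

The step is an addition of a proline enamine to an aldehyde.

So how high is the saddle point of this step? And what becomes of that number when the kind of energy changes, or when the count begins elsewhere?

For the numbers below, barriers count from the separate molecules, in gas-phase electronic energy, unless said otherwise. The neural network potential OrbMol v2 produced both energies and geometries. The computation finds a barrier of 6.9 kcal/mol above the separated molecules, in electronic energy. One initial conformer underlies the barrier.

Now turn to free energy. Low modes after Grimme means that each vibration's entropy lies between that of a harmonic oscillator and that of a free rotor, the softer the vibration, the closer to the rotor, while zero-point energy and enthalpy stay harmonic. On that footing this step has a barrier of 21.5 kcal/mol above the separated molecules, in free energy (Grimme's treatment of low modes, 1 atm and 298 K). Put as a shift, the barrier from the isolated molecules rises by 14.6 kcal/mol once free energy replaces electronic energy.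

From where, then, is the barrier counted? The same saddle point also carries a barrier of 18.7 kcal/mol above the complex of both partners, in electronic energy. Counting from the two partners' complex instead of the isolated molecules puts 11.8 kcal/mol on the electronic barrier. Its free-energy counterpart is a barrier of 18.3 kcal/mol above the complex of both partners, in free energy.

Where does the step lead? It has a 4.7 kcal/mol reaction energy from the first minimum to the last (from the complex, not from the separate molecules), in electronic energy. The potential stands in for ωB97M-V with def2-TZVPD. To agree with DFT on steps of this kind, the energy of the saddle point was lowered by three tenths of a kcal/mol. Zero-point energy is not part of the electronic energies, and a hydrogen moves in this step.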